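Let us start with what the drawing gives us. In `CC(C)(C)[CH:9]=[N+:5]=[N-:2]` the carbon C9 carries a tert-butyl group and one hydrogen, and it is bonded to N5, which is bonded in turn to N2. As drawn, N5 bears the formal positive charge and N2 the formal negative charge. In `C/[CH:8]=[CH:4]\C=O` the double bond joins C8 and C4; C8 carries a methyl group and C4 carries the carbonyl group.

The whole change, as we write it on the board, is `CC(C)(C)[CH:9]=[N+:5]=[N-:2].C/[CH:8]=[CH:4]\C=O>>CC(C)(C)[C@H:9]1[N:5]=[N:2][C@H:4](C=O)[C@@H:8]1C`.

As drawn, from left to right, this step is a 1,3-dipolar cycloaddition of a diazo compound to an alkene.

Reading across the arrow, we see C9-C8 form as a new bond, and N2-C4 form as a new bond. C8-C4 drops to a single bond, and so does C9-N5. The product holds a five-membered ring, with two nitrogens side by side and three carbons in a row. Neither nitrogen in it bears a formal charge. The tert-butyl group stands on C9, the methyl group on C8 and the carbonyl group on C4, and each of these three carbons is an end of a new bond.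

We need two conventions on the board. Unless something else is named, an energy here is an electronic energy at B3LYP-D3(BJ)/def2-SVP in the gas phase and a barrier is counted from the complex of the two partners. Bond orders are Wiberg bond orders in the IAO basis.

Now we look at the pair C9 and C8 and the pair N2 and C4. In the calculation, 25% of the way along the stretch of the path in which the bonds change, the electronic energy at B3LYP-D3(BJ)/def2-SVP in the gas phase lies 8.8 kcal/mol above the complex of the two partners; C9-C8 measures 2.33 Å (bond order 0.23), N2-C4 measures 2.59 Å (0.11).

Where does the transition state lie? The transition state lies at 38% of the stretch of the path in which the bonds change.

How far have the bond changes come at that point? Judged by how far the bond changes have come at the transition state, 32% on average (under 40% early, over 60% late), the transition state is early; the per cent of the stretch says where it lies on the way, which is another measure.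

How high does the path go? The calculation gives a barrier that comes to 10.5 kcal/mol above the complex of the two partners, in electronic energy at B3LYP-D3(BJ)/def2-SVP in the gas phase. Beside it stands a barrier that comes to 12.2 kcal/mol above the complex of the two partners, in electronic energy at ωB97M-V/def2-TZVP//B3LYP-D3(BJ)/def2-SVP in the gas phase.

In the optimised structure of the transition state the reacting atoms form a ring of five atoms, and it is s-cis: the oxygen of the carbonyl group stands on the same side of its bond to C4 as the double bond C8-C4.

Which of the two new bonds has come further at the transition state? At the transition state, C9-C8 is further along than N2-C4.

Do C9-C8 and N2-C4 change together or one after the other? Along the path C9-C8 changes before N2-C4.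

At what point of the stretch does each of them reach the middle of its change? C9-C8 has made half of its change by 43% of the stretch of the path in which the bonds change, and N2-C4 has made half of its change by 64% of that stretch.

Along the path the bonds change in one stage.

Now we return to C9-C8 and N2-C4, on the product side of the saddle point. The calculation finds that 98% of the way along the stretch of the path in which the bonds change, the electronic energy at B3LYP-D3(BJ)/def2-SVP in the gas phase lies 18.3 kcal/mol below the complex of the two partners; C9-C8 measures 1.57 Å (bond order 0.95), N2-C4 measures 1.66 Å (0.85).

From the point at 98% of that stretch the energy has 4.1 kcal/mol yet to fall to the minimum at the product end of the path. The step has a reaction energy that comes to -22.4 kcal/mol between the minima at the two ends of the path, in electronic energy at B3LYP-D3(BJ)/def2-SVP in the gas phase. With the geometries unchanged, a better level, ωB97M-V/def2-TZVP, gives this step a reaction energy of -31.0 kcal/mol.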